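`COC(=O)[C:9]1=[C:2](c2ccc(C#N)cc2)[C@H:3]2O[C@@H:5]1[CH:8]=[CH:6]2`

The question is what changes, bond by bond, in this step, and how its barrier is to be read.

The ester group sits on C9 and a para-cyanophenyl group sits on C2, and a ring double bond joins these two carbons. C2 is bonded to the ring-junction carbon C3, and C9 is bonded to the other junction carbon, C5. Each junction carbon carries one hydrogen and the bridging oxygen. C6 and C8 carry one hydrogen each and no other group, and a second double bond joins them. C6 is bonded to C3, and C8 is bonded to C5. The reaction as drawn is `COC(=O)[C:9]1=[C:2](c2ccc(C#N)cc2)[C@H:3]2O[C@@H:5]1[CH:8]=[CH:6]2>>COC(=O)[c:9]1[c:2](-c2ccc(C#N)cc2)[cH:3]o[cH:5]1.[CH:6]#[CH:8]`. As drawn, from left to right, this step is a retro-Diels-Alder loss of an alkyne from a 7-oxanorbornadiene to a furan.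

The reactant, `COC(=O)[C:9]1=[C:2](c2ccc(C#N)cc2)[C@@H:3]2[CH:6]=[CH:8][C@H:5]1O2`, holds a six-membered carbon ring made up of C9, C2, C3, C6, C8 and C5, with the oxygen bridging C3 and C5. That oxygen is part of two five-membered rings, one through C2 and C9, the other through C6 and C8. C3 is the junction carbon beside the aryl-bearing carbon, and C5 is the junction carbon beside the ester-bearing carbon.

Two bonds break: C3-C6 breaks and C5-C8 breaks. Both are single bonds as drawn, and they are the links from the two-carbon bridge to the rest of the molecule. No bond forms in this step between atoms that are unbonded in the reactant; every other change is a change of order. C8-C6 rises to a triple bond. C3-C2 rises to a double bond, and C9-C5 rises to a double bond. C2-C9 drops to a single bond.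

The ring that is newly aromatic is the five-membered furan ring of `COC(=O)[c:9]1[cH:5]o[cH:3][c:2]1-c1ccc(C#N)cc1`, with a hydrogen on each carbon beside the oxygen and the ester and cyanophenyl groups on the two adjacent carbons C9 and C2. The bridge stands apart as the alkyne `[CH:6]#[CH:8]`, with one hydrogen on each of C6 and C8.

Both barriers count from the reactant at its lowest located minimum, at B3LYP-D3(BJ)/def2-SVP, with geometries and harmonic frequencies of that level, as an ideal gas at 298.15 K and 1 atm; in this class one molecule passes through the saddle point. The Gibbs free energy of activation is the electronic barrier plus the changes in zero-point energy and thermal enthalpy, plus the entropy term, which is minus the temperature times the change in entropy. A correction of -4.5 kcal/mol leads from 39.9 kcal/mol in electronic energy to 35.4 kcal/mol in free energy. The entropy term alone comes to -1.7 kcal/mol: a single molecule keeps its translation and nearly all its rotation on the way to the saddle point. 196 reactions counted for the class: a median correction of -3.8 kcal/mol, four in five between -4.4 kcal/mol and -3.0 kcal/mol; here it lies under that range. A margin of 0.8 kcal/mol around the electronic barrier less 3.8 kcal/mol took in at least four in five of these reactions: keep it for a further reaction. 39.9 kcal/mol less 3.8 kcal/mol leaves 36.1 kcal/mol; computed: 35.4 kcal/mol; the gap, 0.7 kcal/mol, lies inside the margin; the margin is the longer of that range's two sides from the median, so a reaction beyond the end nearer the median can still lie inside it.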